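`C[C:5]#[N+:6][O-:3].CO/[CH:8]=[CH:2]\C`

The question is how these two molecules join into one ring, where the transition state lies on the path, and how high the barrier is.

Two bonds have to be made, C5-C8 and O3-C2, in the reaction `C[C:5]#[N+:6][O-:3].CO/[CH:8]=[CH:2]\C>>CO[C@H:8]1[C:5](C)=[N:6][O:3][C@H:2]1C`. No bond is drawn as broken outright: C5-N6 drops to a double bond and C8-C2 drops to a single bond.

Take the left partner, `C[C:5]#[N+:6][O-:3]`. C5 carries a methyl group and is joined by a triple bond to N6, which bears the formal positive charge; O3, bonded to N6, bears the formal negative charge. The chain C5, N6, O3 thus has a carbon at one end and an oxygen at the other. The right partner, `CO/[CH:8]=[CH:2]\C`, has a double bond between C8 and C2. C8 carries the methoxy group, C2 carries a methyl group, and the two groups are drawn on the same side of the double bond. C5 is to be joined to C8, and O3 is to be joined to C2.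

The product as drawn, `CO[C@H:8]1[C:5](C)=[N:6][O:3][C@H:2]1C`, holds a ring of five atoms: C8, C5, N6, O3 and C2. Read around the ring, C5 is bonded to N6 and C8, O3 to N6 and C2, and C8 to C2: the three atoms of the chain and the two atoms of the double bond make up the whole ring. The methyl groups and the methoxy group keep their places, the formal charges of the left partner are gone, and C8 and C2 are drawn with a set configuration.

As drawn, from left to right, this step is a 1,3-dipolar cycloaddition of a nitrile oxide to an alkene.

Three things are open. Where on the path does the transition state lie? How high is the barrier? Do C5-C8 and O3-C2 change together or one after the other?

The level is B3LYP-D3(BJ)/def2-SVP in the gas phase and the energies are given in electronic energy, unless something else is named; a barrier is counted from the complex of the two partners. Bond orders are Wiberg bond orders in the IAO basis.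

Two distances carry the account: the gap between C5 and C8 and the gap between O3 and C2. Each of them closes into a new bond. These two gaps, each with its bond order, are what to read at every point of the path.

At 4% of the stretch of the path in which the bonds change the electronic energy at B3LYP-D3(BJ)/def2-SVP in the gas phase is 13.1 kcal/mol above the complex of the two partners, with C5-C8 at 2.51 Å (bond order 0.06), O3-C2 at 2.56 Å (0.06).

Next look at the saddle point of the climb. The transition state comes at 32% of the stretch of the path in which the bonds change. What do the two gaps show there?

At 32% of the stretch of the path in which the bonds change the electronic energy at B3LYP-D3(BJ)/def2-SVP in the gas phase is 20.0 kcal/mol above the complex of the two partners, with C5-C8 at 2.16 Å (bond order 0.31), O3-C2 at 2.34 Å (0.22). Judged by how far the bond changes have come, the transition state is early.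

For the height, the calculation gives a barrier in electronic energy above the complex of the two partners at B3LYP-D3(BJ)/def2-SVP in the gas phase that comes to 20.0 kcal/mol. Beside it stands a barrier in electronic energy above the complex of the two partners at ωB97M-V/def2-TZVP//B3LYP-D3(BJ)/def2-SVP in the gas phase that comes to 22.1 kcal/mol.

Now the remaining matter, the way the two new bonds share the path. C5-C8 is half changed at 44% of the stretch of the path in which the bonds change, and O3-C2 is half changed at 53% of that stretch. Along the path the bonds change in one stage.

Beyond the saddle point, look again at both gaps and at the energy beside them.

At 52% of the stretch of the path in which the bonds change the electronic energy at B3LYP-D3(BJ)/def2-SVP in the gas phase is 13.9 kcal/mol above the complex of the two partners, with C5-C8 at 1.92 Å (bond order 0.61), O3-C2 at 2.18 Å (0.44).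

The point at 52% of that stretch is not the path's end: its energy stands 46.7 kcal/mol above the minimum at the product end of the path.

The step has a reaction energy of -32.8 kcal/mol in electronic energy between the minima at the two ends of the path at B3LYP-D3(BJ)/def2-SVP in the gas phase. B3LYP-D3(BJ)/def2-SVP puts this step's reaction energy too high: on the same geometries ωB97M-V/def2-TZVP gives -41.8 kcal/mol.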